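In `CC[C:1]1=[C:7](C)[C@:4]2(C)[N:3]=[N:5][C@H:2]1[N:8]=[N:6]2>>CC[c:1]1[cH:2][n:5][n:3][c:4](C)[c:7]1C.[N:8]#[N:6]` the bonds to look at are C4-N6 and N8-C2, and both break. No new bond joins two atoms that were apart. As drawn, from left to right, this step is a retro-Diels-Alder loss of dinitrogen from the bicyclic adduct of an azine and an alkyne.

C2 and C4 are the two bridgeheads of the reactant, `CC[C:1]1=[C:7](C)[C@:4]2(C)[N:3]=[N:5][C@H:2]1[N:8]=[N:6]2`. C2 carries a hydrogen and C4 a methyl group. Three two-atom bridges join them: C1 and C7, N5 and N3, N8 and N6. N6 and N8 leave still joined to each other, as `N#N`. The remaining six atoms, C1, C2, N5, N3, C4 and C7, make up the ring of `CC[c:1]1[cH:2][n:5][n:3][c:4](C)[c:7]1C`, which has an ethyl group on C1 and methyl groups on C4 and C7.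

How high is the saddle point on the way out of the reactant? What becomes of that number when thermal terms come in? And how far does it move when the method changes on the same geometries?

For the energies in this account, unless the sentence names something else, read every energy as electronic energy at ωB97M-V/def2-TZVP on geometries from B3LYP-D3(BJ)/def2-SVP in the gas phase and every barrier as measured from the reactant at its lowest located minimum. The climb out of the reactant is a barrier that comes to 2.4 kcal/mol in electronic energy above the reactant at its lowest located minimum at ωB97M-V/def2-TZVP//B3LYP-D3(BJ)/def2-SVP in the gas phase.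

Now the other kinds of energy, taken in turn. Zero-point motion brings us to a barrier that comes to 1.6 kcal/mol in electronic energy with zero-point energy above the reactant at its lowest located minimum at ωB97M-V/def2-TZVP//B3LYP-D3(BJ)/def2-SVP in the gas phase. The enthalpy of activation is the difference in heat content between the saddle point and the reactant at constant pressure. Its value appears as a barrier that comes to 1.6 kcal/mol in enthalpy above the reactant at its lowest located minimum at ωB97M-V/def2-TZVP//B3LYP-D3(BJ)/def2-SVP in the gas phase. Next in line is a barrier that comes to 1.5 kcal/mol in free energy (harmonic, 1 atm) above the reactant at its lowest located minimum at ωB97M-V/def2-TZVP//B3LYP-D3(BJ)/def2-SVP in the gas phase. The low modes get their own treatment in a barrier that comes to 1.5 kcal/mol in free energy (low modes after Grimme, 1 atm) above the reactant at its lowest located minimum at ωB97M-V/def2-TZVP//B3LYP-D3(BJ)/def2-SVP in the gas phase. A change of standard state gives a barrier that comes to 1.5 kcal/mol in free energy (harmonic, 1 M) above the reactant at its lowest located minimum at ωB97M-V/def2-TZVP//B3LYP-D3(BJ)/def2-SVP in the gas phase. Both changes at once give a barrier that comes to 1.5 kcal/mol in free energy (low modes after Grimme, 1 M) above the reactant at its lowest located minimum at ωB97M-V/def2-TZVP//B3LYP-D3(BJ)/def2-SVP in the gas phase. On the geometry's own method, at B3LYP-D3(BJ)/def2-SVP in the gas phase, free energy (harmonic, 1 atm) in place of electronic energy moves the barrier, counted from the reactant at its lowest located minimum, by 0.9 kcal/mol: the two values count as about the same.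

Now keep the geometries and change the method. The barrier in electronic energy above the reactant at its lowest located minimum in the gas phase, always with the saddle point and the minima on both sides as optimised at B3LYP-D3(BJ)/def2-SVP, comes to 1.5 kcal/mol at B3LYP-D3(BJ)/def2-SVP, 2.0 kcal/mol at M06-2X/6-311+G(d,p), 2.6 kcal/mol at PBE0-D3(BJ)/def2-TZVP, 2.7 kcal/mol at ωB97X-D/6-311+G(d,p) and 2.4 kcal/mol at ωB97M-V/def2-TZVP. Taken one at a time, in electronic energy in the gas phase, the change from B3LYP-D3(BJ)/def2-SVP to M06-2X/6-311+G(d,p)//B3LYP-D3(BJ)/def2-SVP moves the barrier, counted from the reactant at its lowest located minimum, by 0.5 kcal/mol: the two values count as about the same. The next comparison runs the same way: in electronic energy in the gas phase, the change from B3LYP-D3(BJ)/def2-SVP to PBE0-D3(BJ)/def2-TZVP//B3LYP-D3(BJ)/def2-SVP raises the barrier, counted from the reactant at its lowest located minimum, by 1.1 kcal/mol. The remaining one completes the set: in electronic energy in the gas phase, the change from B3LYP-D3(BJ)/def2-SVP to ωB97X-D/6-311+G(d,p)//B3LYP-D3(BJ)/def2-SVP raises the barrier, counted from the reactant at its lowest located minimum, by 1.2 kcal/mol.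

The path ends with a reaction energy of -62.1 kcal/mol in electronic energy between the minima at the two ends of the path at B3LYP-D3(BJ)/def2-SVP in the gas phase. The final figure is a reaction energy of -63.2 kcal/mol in electronic energy between the minima at the two ends of the path at ωB97M-V/def2-TZVP//B3LYP-D3(BJ)/def2-SVP in the gas phase.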